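Bonds to make and bonds to break, by atom label, come straight off the drawn reaction: `[CH:3]#[N+:6][S-:5].C[C:8]#[CH:2]>>C[c:8]1[s:5][n:6][cH:3][cH:2]1`. As drawn, from left to right, this step is a 1,3-dipolar cycloaddition of a nitrile sulfide to an alkyne.

On the making side the list has two entries. C3-C2 is a new bond between the carbon of the nitrile sulfide and the terminal carbon of the alkyne. S5-C8 is a new bond between the sulfur of the nitrile sulfide and the inner carbon of the alkyne. On the breaking side the list is empty as drawn: every link between two atoms in the starting molecules is still there in the product. What differs is how two of those links are drawn. C3-N6 is a triple bond in the nitrile sulfide, C2-C8 is a triple bond in the alkyne, and in the product each of them is a bond of the ring.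

Now the molecules, as a chemist would go over them before setting up the flask. The nitrile sulfide is a short chain of three heavy atoms, C3, N6 and S5, in that order. N6 carries a formal plus charge and S5 a formal minus charge. C3 carries one hydrogen beside its triple bond to N6. S5 is the end of the chain and is bonded to N6 alone. The alkyne is propyne. C2 is its terminal carbon and carries one hydrogen. C8 carries the methyl group, the one carbon substituent on any of the reacting atoms. The two ends of the alkyne differ, and the reaction as drawn joins them one particular way round: the hydrogen-bearing C2 goes to C3, and the methyl-bearing C8 goes to S5.

The product is a five-membered ring of three carbons, one nitrogen and one sulfur. Going round it, C8 is bonded to S5, S5 to N6, N6 to C3, C3 to C2, and C2 back to C8. The methyl group stays on C8, which now stands next to S5 in the ring. C3 and C2 each keep their hydrogen and stand side by side. N6 sits between S5 and C3 and carries no substituent. The formal charges of the nitrile sulfide are gone from the product as drawn.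

How far a bond has come means the share that it has made of its change in Wiberg bond order between the path's two ends; energies are electronic, at B3LYP-D3(BJ)/def2-SVP, in the gas phase, counted from the complex of the two partners. The barrier comes to 11.8 kcal/mol, the reaction energy to -78.8 kcal/mol. The saddle point has C3-C2 at 2.23 Å (bond order 0.26) and S5-C8 at 2.98 Å (bond order 0.18). At the saddle point the two forming bonds have come 18% of their way on the mean; its class, 205 steps computed alike, has a median of 18%, with eight of ten from 16% to 20%: this step lies inside that span. Of these steps the half with a reaction energy of -75.4 kcal/mol or under has its saddle points at a median of 17%, the other half at 19%: in this class the bonds have come less far at the saddle points of the more downhill steps; this step is of the more downhill half. Its class beside two others computed alike, in the order of their median reaction energies; each gives that median and the median of how far the bonds have come at the saddle points: this step's class, 205 steps: -75.4 kcal/mol, 18%; a ring closure of an alpha-diazoimine to a 1,2,3-triazole, 54 steps: -22.4 kcal/mol, 20%; a cheletropic loss of sulfur dioxide from a 3-sulfolene to a diene, 408 steps: +1.1 kcal/mol, 54%. Within 2 points of the median of this step's class: there lie eight of ten or more of its steps, and so much a next step of the class has to allow for; less far the more downhill that next step is. At the more reliable ωB97M-V/def2-TZVP the median reaction energy for this step's class would be about -83 kcal/mol in place of -75.4 kcal/mol. At ωB97M-V/def2-TZVP the median reaction energy for the cheletropic loss of sulfur dioxide from a 3-sulfolene to a diene would be about +14 kcal/mol in place of +1.1 kcal/mol.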